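The step as drawn is `c1cc[c:5]c(N(C[CH:1]=[CH2:4])C(NC)=O)c1[C@H]1OC(=O)NC1=O>>C(N1c2c(ccc[c:5]2[C@@H:1](C1)[CH2:4])[C@H]1OC(=O)NC1=O)(=O)NC`. I start with the groups. The reactant is a benzene ring with an open valence on C5. The ring carbon next to C5 carries a nitrogen, and that nitrogen bears the allyl arm and a urea carbonyl with a methylamino group on it. The next ring carbon along holds a five-membered ring with two carbonyls, an oxygen and a nitrogen in it. In the allyl arm, C1 is the inner alkene carbon and C4 is the terminal methylene. The step is an attack of an aryl radical on an allyl group that makes a five-membered ring. C1-C5 forms, C4-C1 drops to a single bond, and the product carries its open valence on C4.

The forecaster reasoned that an aryl radical would be very reactive. It expected the swap of an alkene pi bond for a strong sigma bond to be strongly exothermic. The forecaster concluded that the transition state should be early, with a long forming bond. It expected a low intrinsic barrier for the addition. It also expected the short link to force an attack angle that is not ideal. The forecaster argued that lost rotational freedom should add a penalty in free energy.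

Now the geometry. The alkene carbons show C4-C1 measuring 1.32 Å at the path's reactant end and a C4-C1 distance of 1.35 Å in the transition state. The new bond comes in with C1-C5 at 2.29 Å at the saddle. The forecast of 2.33 Å for C1-C5 came out 0.04 Å too long. The ring bond and the former alkene bond show C1-C5 at 1.52 Å at the path's product end and a C4-C1 distance of 1.48 Å at the path's product end.

Next comes the height of the step. Counting starts at the starting minimum, in gas-phase free energy (low modes treated after Grimme, 1 atm and 298 K). The origin of both energies and geometries is OrbMol v2, which is a neural network potential. The computed closure has a barrier of 4.1 kcal/mol. The blind forecast of 6.5 kcal/mol for the barrier was 2.4 kcal/mol too high. For the step as a whole, the calculation finds a -31.7 kcal/mol reaction energy, between the path's two minima. A single initial conformer stands behind the barrier. The potential imitates ωB97M-V with def2-TZVPD.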